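Start with what is attached to the reacting atoms. In `C/[N+:8]([CH2-:1])=[CH:3]/C#N` the nitrogen N8 carries a methyl group and a formal positive charge. On one side of it sits the bare methylene end C1 with the formal negative charge, on the other side C3, which bears one hydrogen and a cyano group. The partner `FC(F)(F)C(F)(F)[CH:4]=[CH2:7]` is a terminal alkene. C7 is its unsubstituted methylene end, and C4 holds the pentafluoroethyl group.

To reach `C[N:8]1[CH2:1][CH2:7][C@@H:4](C(F)(F)C(F)(F)F)[C@H:3]1C#N`, two bonds form: C3-C4 is a new bond and C1-C7 is a new bond. The cyano-bearing carbon joins the carbon with the fluorinated chain, and the two methylene ends join each other. The product ring has five members, four carbons and one nitrogen. The alkene bond C4-C7 drops to a single bond, and so does the double bond C3-N8. The transition state located for this pairing is the exo one.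

How high is the climb to that saddle point? And does that one saddle point carry a single number, or does the figure depend on how the energy is evaluated?

A convention comes before any energy: the level is ωB97M-V/def2-TZVP//B3LYP-D3(BJ)/def2-SVP in the gas phase and the energies are given in electronic energy, unless something else is named; a barrier is counted from the separated molecules. On those terms the cycloaddition has a 1.6 kcal/mol barrier in electronic energy above the separated molecules at ωB97M-V/def2-TZVP//B3LYP-D3(BJ)/def2-SVP in the gas phase.

What do other levels return for the very same geometries? Set side by side, keeping the structures of the saddle point and of the minima on both sides as B3LYP-D3(BJ)/def2-SVP gave them, the barrier in electronic energy above the separated molecules in the gas phase is -2.6 kcal/mol at B3LYP-D3(BJ)/def2-SVP, -3.4 kcal/mol at PBE0-D3(BJ)/def2-SVP, 1.7 kcal/mol at ωB97X-D/6-311+G(d,p), 3.4 kcal/mol at ωB97X-D/def2-TZVP and 1.6 kcal/mol at ωB97M-V/def2-TZVP.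

Each of these can also be read as a shift against the level that supplied the geometries. For the other small-basis functional, going from B3LYP-D3(BJ)/def2-SVP to PBE0-D3(BJ)/def2-SVP//B3LYP-D3(BJ)/def2-SVP, in electronic energy in the gas phase, moves the barrier, counted from the separated molecules, by 0.8 kcal/mol, which counts as about the same. Next, going from B3LYP-D3(BJ)/def2-SVP to ωB97X-D/6-311+G(d,p)//B3LYP-D3(BJ)/def2-SVP, in electronic energy in the gas phase, raises the barrier, counted from the separated molecules, by 4.3 kcal/mol. Finally, going from B3LYP-D3(BJ)/def2-SVP to ωB97X-D/def2-TZVP//B3LYP-D3(BJ)/def2-SVP, in electronic energy in the gas phase, raises the barrier, counted from the separated molecules, by 6.1 kcal/mol.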